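`Fc1ccc([C@H:1]([CH2:6][CH:9]=[CH2:7])[CH:3]=[CH2:5])cc1`

Six carbons carry all the change in this step: C1, C3, C5, C7, C9 and C6, and at the saddle point they close up into a ring of six atoms with a chair shape. The starting material is `Fc1ccc([C@H:1]([CH2:6][CH:9]=[CH2:7])[CH:3]=[CH2:5])cc1`. C1 bears the fluorophenyl group, a vinyl arm made of C3 and C5, and an allyl arm made of C6, C9 and C7. The two open ends of these arms are C5 and C7.

Reading round the ring from the drawn structures, C7-C5 forms and C6-C1 breaks. C1-C3 rises to a double bond while C3-C5 drops to a single bond. On the other arm C9-C6 rises to a double bond and C7-C9 drops to a single bond. The product is `Fc1ccc(/[CH:1]=[CH:3]/[CH2:5][CH2:7][CH:9]=[CH2:6])cc1`, in which the new C1-C3 double bond stands next to the fluorophenyl ring and the chain ends in a terminal alkene at C9 and C6.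

For someone planning to use this rearrangement, the questions are plain ones. How high is the climb to the chair? What does the product side return? And how does the answer read when other levels are applied to the same optimised structures?

One convention is needed for what comes next: energies are given in electronic energy at B3LYP-D3(BJ)/def2-SVP in the gas phase, unless something else is named, and a barrier is counted from the reactant at its lowest located minimum. The saddle point and both minima were optimised at that level, and the other levels are single points on those structures. At the geometry's own level, the chair comes with a barrier of 28.0 kcal/mol in electronic energy above the reactant at its lowest located minimum at B3LYP-D3(BJ)/def2-SVP in the gas phase. The product side then shows a reaction energy of -5.9 kcal/mol in electronic energy between the separate, relaxed molecules of the two sides at B3LYP-D3(BJ)/def2-SVP in the gas phase.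

Next in line is the second hybrid level with the same basis set. Here the calculation finds a barrier of 30.1 kcal/mol in electronic energy above the reactant at its lowest located minimum at PBE0-D3(BJ)/def2-SVP//B3LYP-D3(BJ)/def2-SVP in the gas phase. Set against the geometry's own level, in electronic energy in the gas phase, the change from B3LYP-D3(BJ)/def2-SVP to PBE0-D3(BJ)/def2-SVP//B3LYP-D3(BJ)/def2-SVP raises the barrier, counted from the reactant at its lowest located minimum, by 2.0 kcal/mol. For the two sides of the equation this level returns a reaction energy of -6.0 kcal/mol in electronic energy between the separate, relaxed molecules of the two sides at PBE0-D3(BJ)/def2-SVP//B3LYP-D3(BJ)/def2-SVP in the gas phase.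

The third level comes with another basis set. Its single points yield a barrier of 35.6 kcal/mol in electronic energy above the reactant at its lowest located minimum at ωB97M-V/def2-TZVP//B3LYP-D3(BJ)/def2-SVP in the gas phase, and with it a reaction energy of -3.5 kcal/mol in electronic energy between the separate, relaxed molecules of the two sides at ωB97M-V/def2-TZVP//B3LYP-D3(BJ)/def2-SVP in the gas phase. Against the level of the geometry, in electronic energy in the gas phase, the change from B3LYP-D3(BJ)/def2-SVP to ωB97M-V/def2-TZVP//B3LYP-D3(BJ)/def2-SVP raises the barrier, counted from the reactant at its lowest located minimum, by 7.5 kcal/mol.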